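First thought on seeing `CN(CN)NN` next to `C=C`: the forecaster pictured a cyclic group transfer onto the alkene. It reasoned that a hydrogen and a carbon group would both be handed over while the bond between the two nitrogens takes on double-bond character.

What the drawn structures say, for my own bookkeeping. The labelled reaction is `C[N:6]([NH:8]N)[CH2:7]N.[CH2:9]=[CH2:1]>>C/[N:6]=[N:8]/N.N[CH2:7][CH2:1][CH3:9]`. In the reactant H8 sits on N8, and C7 is the methylene carbon bonded to N6 that also bears an amino group. C9-H8 forms and C7-C1 forms. H8-N8 breaks and C7-N6 breaks. N8-N6 rises to a double bond, and C1-C9 drops to a single bond. The reacting atoms C1, C9, H8, N8, N6 and C7 make a ring of six at the saddle point. The products are `C/N=N/N` and `CCCN`.

Now the forecaster's reasoning toward its guesses. The forecaster thought that the carbon transfer would be the costly part of the step. It reasoned that a migrating carbon should be poorer than a hydrogen at keeping partial bonds to both partners at once. The barrier was therefore expected to be high, even though the forecaster judged the product side to be favoured by the new double bond between the nitrogens and the two new bonds to carbon. The forecaster thought that the amino group on the migrating carbon might steady some positive character there, and that this help would be small. It assumed that the plain alkene would offer no polarisation to speak of. The forecaster argued that driving force and intrinsic cost should balance, so that the transition state would be central. For the hydrogen, the forecaster pictured it roughly in the middle between its two partners, with the bond to nitrogen expected to be stretched somewhat and the new bond to carbon expected to be still longer than a finished one.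

On to the calculation, geometry before energy. The saddle point shows lengths of 1.29 Å for C9-H8 and 2.69 Å for C7-C1 and 1.38 Å for H8-N8 and 2.24 Å for C7-N6 at the transition state. For what follows, bond orders are Wiberg bond orders in the IAO basis and charges are IAO charges, at B3LYP-D3(BJ)/def2-SVP on the data set's geometries. On the hydrogen transfer: H8-N8 has made 58% of its change in bond order at the transition state, and C9-H8 has made 53% of its change in bond order. On the carbon transfer: C7-N6 has made 63% of its change in bond order, and C7-C1 has made 28% of its change in bond order. Within that pair, at the transition state, C7-C1 is less advanced than C7-N6. Averaged over the ring, the four forming and breaking bonds have made 50% of their change in bond order on average at the transition state, and the calculation gives a synchronicity of 0.85 at the transition state. The two bonds that only change their order show a bond order of 1.41 for N8-N6 at the transition state and a bond order of 1.39 for C1-C9.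

Conventions for the energies: the level is B3LYP-D3/TZVP in the gas phase and the energies are given in electronic energy, unless something else is named; a barrier is counted from the separate reactants, each as the data set optimised it on its own. The energies are the RGD1 data set's own, at B3LYP-D3/TZVP; the set assigned the saddle point to this reaction with a trained classifier and reports no path followed from it at a DFT level; bond orders and charges are ours, at B3LYP-D3(BJ)/def2-SVP on the data set's geometries. The calculation gives a barrier in electronic energy at B3LYP-D3/TZVP in the gas phase (above the separate reactants, each as the data set optimised it on its own) that comes to 64.8 kcal/mol. Between the two sides it gives a reaction energy in electronic energy at B3LYP-D3/TZVP in the gas phase (between the molecules of the two sides, each as the data set optimised it on its own) that comes to -27.5 kcal/mol. For the back reaction it gives a reverse barrier in electronic energy at B3LYP-D3/TZVP in the gas phase (above the separate products, each as the data set optimised it on its own) that comes to 92.3 kcal/mol.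

Verdicts, item by item. On the position of the saddle point: the blind forecast that the transition state would be central holds: this is a central transition state. On the new bond to hydrogen: the blind forecast of 1.45 Å for C9-H8 at the transition state came out 0.16 Å too long. On the breaking bond to hydrogen: the forecast of 1.25 Å for H8-N8 came out 0.13 Å too short, which counts as a hit. On the barrier: the blind forecast of 48.0 kcal/mol for the barrier in electronic energy at B3LYP-D3/TZVP in the gas phase (above the separate reactants, each as the data set optimised it on its own) came out 16.8 kcal/mol too low. A second calculation, at the more reliable ωB97M-V/def2-TZVP//B3LYP-D3(BJ)/def2-SVP and with each molecule at its lowest located minimum, gives this step a forward barrier of 78.3 kcal/mol.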